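I start with the rings. An indole, a benzene ring fused to a pyrrole ring, carries a carboxamide, and a separate phenol ring hangs on the amide nitrogen. Here is the drawing, `Oc1ccc2[nH][c:4]([C:5]([NH:2][c:1]3ccccc3O)=[O:6])cc2c1`, compound P. C5 is the carbonyl carbon, with O6 on it, and it sits on C4 of the pyrrole ring, next to the ring nitrogen. N2 holds H2 and C1, and the carbon beside C1 bears a hydroxy group. A second hydroxy group sits on the benzene ring of the indole. The neural network potential OrbMol v2 supplied energies and coordinates. I take every figure below from that one source.

Next I look at `NC[C:9](=[O:10])[NH:11][c:7]1cc(C(=O)O)ccc1SCc1ccccc1`, compound Q. A benzene ring bears a carboxylic acid and a benzylthio group, and C7 of that ring holds N11. The sulfur sits on the carbon beside C7, and the acid sits meta to C7. The benzyl end is a phenyl ring on a methylene group joined to that sulfur. N11 also holds H11, and C9 carries O10 and an aminomethyl group. In each the step is a turn about the carbon-nitrogen bond of an N-aryl amide.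

Last comes `Brc1cc[c:15]([C:12]([NH:13][c:14]2cccc3cccnc32)=[O:18])[n:17]c1`, compound R. A bromopyridine and a quinoline are the rings here, joined through the amide. C12 carries O18 and sits on C15 of the pyridine ring, and C15 is bonded to the ring nitrogen N17. The bromine sits across the ring from C15. N13 holds H13 and C14 of the quinoline, and C14 lies beside the fusion carbon that carries the ring nitrogen of the quinoline. The molecules differ in more than the groups beside the axis. How do the barriers rank?

I walk through the drawings one at a time, using the labels, and I keep the energies for the end. I take compound P first. Before the turn C1 of compound P stands on the side of O6, and after the turn H2 does. At the saddle point C5-N2 of compound P comes to 1.45 Å; it is 1.37 Å before the turn and 1.38 Å after the turn. A turn about C5-C4 of compound P comes with the motion.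

Now I go to compound Q. Before the turn C7 of compound Q stands on the side of O10, and after the turn H11 does. C9-N11 of compound Q is 1.37 Å before the turn, 1.44 Å in the transition structure and 1.38 Å after the turn. The group joined through N11-C7 of compound Q turns as well.

Then I go to compound R, and I watch the pyridine nitrogen as well. C14 and H13 of compound R trade places: C14 is on the side of O18 before the turn, H13 after the turn. C12-N13 of compound R reads 1.42 Å in the transition state, against 1.35 Å before the turn and 1.37 Å after the turn. At the transition state the distance H13···N17 of compound R comes to 3.3 Å; it is 2.2 Å before the turn and 3.8 Å after the turn. A turn about C12-C15 of compound R comes with the motion.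

The potential was trained to match ωB97M-V with def2-TZVPD. Now I turn to the energies. Values are gas-phase electronic energy, counted from the starting minimum. I read an 11.1 kcal/mol barrier for compound P. A single starting conformer stands behind each barrier. The step of compound P ends 2.5 kcal/mol above its start. The next entry gives a barrier of 16.6 kcal/mol for compound Q. The second minimum of compound Q sits 3.6 kcal/mol above the first. The last entry holds a saddle point 22.1 kcal/mol above the start for compound R. Each molecule has a single computed saddle point here, and more may exist. The step of compound R ends 10.1 kcal/mol above its start. The barriers rise in the order compound P, compound Q, compound R.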